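`C=C[N:8]=[N+:5]=[N-:2].CC(=O)[C:4](C)=[CH2:9]`

N8-C9 and N2-C4 are the two bonds that have to be made in `C=C[N:8]=[N+:5]=[N-:2].CC(=O)[C:4](C)=[CH2:9]>>C=C[N:8]1[N:5]=[N:2][C@@:4](C)(C(C)=O)[CH2:9]1`. Nothing is drawn as breaking outright. C9-C4 drops to a single bond, and N8-N5 drops to a single bond as well. N5-N2 is drawn double on both sides.

The azide `C=C[N:8]=[N+:5]=[N-:2]` carries a vinyl group on N8, and its chain runs on through N5, with a formal plus charge, to the terminal N2, with a formal minus charge. In the alkene `[CH2:9]=[C:4](C)C(C)=O`, C4 carries a methyl group and an acetyl group, while C9 is a methylene end. The pairing as drawn puts the vinyl-bearing N8 on the methylene end C9, and the terminal N2 on the substituted carbon C4.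

The drawn product `C=C[N:8]1[CH2:9][C@:4](C)(C(C)=O)[N:2]=[N:5]1` holds a five-membered ring of N8, N5, N2, C4 and C9 and carries no formal charges. C4 now bears four different groups: methyl, acetyl, N2 and C9.

The step drawn here, read from left to right, is a 1,3-dipolar cycloaddition of an azide to an alkene.

In what terms is the path told? What follows is electronic energy at B3LYP-D3(BJ)/def2-SVP in the gas phase, with each barrier counted from the complex of the two partners, wherever nothing else is named. Charges are IAO charges and bond orders are Wiberg bond orders in the IAO basis. The path has a single stage.

The atoms to watch are N8 and C9 on one side, N2 and C4 on the other. In the calculation, 4% into the stretch of the path in which the bonds change, the electronic energy at B3LYP-D3(BJ)/def2-SVP in the gas phase stands at 9.8 kcal/mol above the complex of the two partners; N8-C9 is 2.46 Å long (bond order 0.08), N2-C4 is 2.70 Å long (0.04).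

Where does the transition state lie? The transition state comes at 43% of the stretch of the path in which the bonds change.

How far have the two forming bonds come there, taken on average? The two forming bonds have made 33% of their change in bond order at the transition state, on average: by that measure (under 40% early, over 60% late) it is early; where it lies on the way, in per cent of the stretch, is another measure. At this saddle point the reacting atoms form a ring of five atoms. Its shape is s-cis: the oxygen of the non-reacting carbonyl group on C4 stands on the same side of its bond to C4 as the double bond C9-C4.

How high does the transition state stand? The climb comes out as a 17.6 kcal/mol barrier in electronic energy above the complex of the two partners at B3LYP-D3(BJ)/def2-SVP in the gas phase. Beside it stands a 21.7 kcal/mol barrier in electronic energy above the complex of the two partners at ωB97M-V/def2-TZVP//B3LYP-D3(BJ)/def2-SVP in the gas phase.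

How long are N8-C9 and N2-C4 on the far side of the transition state, and what are their bond orders there? 49% into the stretch of the path in which the bonds change, the electronic energy at B3LYP-D3(BJ)/def2-SVP in the gas phase stands at 17.2 kcal/mol above the complex of the two partners; N8-C9 is 2.01 Å long (bond order 0.44), N2-C4 is 2.19 Å long (0.35).

From the point at 49% of that stretch the energy has 38.1 kcal/mol yet to fall to the minimum at the product end of the path. The step has a reaction energy of -20.9 kcal/mol in electronic energy between the minima at the two ends of the path at B3LYP-D3(BJ)/def2-SVP in the gas phase.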